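What does one trifluoromethyl group do to this ring closure when it sits on an atom that gains a bond? Begin with the hydrogen member, as drawn: `[CH2:9]=[CH:6][CH:4]=[CH2:8].FC(F)[CH:2]=[O:5]>>FC(F)[C@@H:2]1[CH2:9][CH:6]=[CH:4][CH2:8][O:5]1`. Can you read the labels? The diene `[CH2:9]=[CH:6][CH:4]=[CH2:8]` meets the aldehyde `[O:5]=[CH:2]C(F)F`, and two bonds form: C9-C2 and C8-O5. In the same step C9-C6, C4-C8 and C2-O5 drop to single bonds, and C6-C4 rises to a double bond. The result is a ring of six atoms, `FC(F)[C@@H]1CC=CCO1`.

Now make the one change. The diene becomes `[CH2:8]=[CH:4]/[CH:6]=[CH:9]/C(F)(F)F`, and the aldehyde stays as it was. Where is the new group? On C9, one of the two ends of the diene, directly on an atom that gains a bond. The product is now `FC(F)[C@@H]1OCC=C[C@@H]1C(F)(F)F`.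

That leaves you three questions. What happens to the barrier? Does the charge on the reacting atoms shift? Does the point where the step ends move?

Energies first: here the level is ωB97M-V/def2-TZVP//B3LYP-D3(BJ)/def2-SVP in the gas phase, energies are told in electronic energy and a barrier is measured from the separated molecules, save where something else is named. In the calculation, from the hydrogen member to the trifluoromethyl member the barrier in electronic energy above the separated molecules at ωB97M-V/def2-TZVP//B3LYP-D3(BJ)/def2-SVP in the gas phase goes up by 2.1 kcal/mol, from 19.5 kcal/mol to 21.6 kcal/mol.

Now to the transition states, with one note on terms: charges are IAO charges and bond orders are Wiberg bond orders in the IAO basis, at B3LYP-D3(BJ)/def2-SVP. The group stands on C9. What charge does that atom carry? The charge on C9 at the transition state of the trifluoromethyl member, -0.21 e, is more positive than that at the transition state of the hydrogen member, -0.28 e.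

And the rest? Take C8, C2 and O5, then ask how far the bonds C9-C2 and C8-O5 have come and how evenly they change. The two members are about the same in the mean share of their change in bond order that the two forming bonds have made, the charge on C8, the charge on C2, the charge on O5 and the synchronicity, all at the transition state.

Where does each step end? Go back to the two products and set each beside its starting molecules. The reaction energy in electronic energy between the separate, relaxed molecules of the two sides at ωB97M-V/def2-TZVP//B3LYP-D3(BJ)/def2-SVP in the gas phase for the trifluoromethyl member, -31.9 kcal/mol, is higher than that for the hydrogen member, -33.9 kcal/mol.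

Finally, ask the barrier question once again, and set the answer beside the one you already have. The barrier in electronic energy above the separated molecules at B3LYP-D3(BJ)/def2-SVP in the gas phase for the hydrogen member, 13.8 kcal/mol, and that for the trifluoromethyl member, 13.9 kcal/mol, are about the same.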